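Which bonds change in the step `COC(=O)[C:1]#[N+:2][N-:6]C.C[C:3]#[CH:5]>>COC(=O)[c:1]1[n:2][n:6](C)[c:3](C)[cH:5]1`, and how high is its barrier?

The step drawn here, read from left to right, is a 1,3-dipolar cycloaddition of a nitrile imine to an alkyne.

Two bonds have to be made, C1-C5 and N6-C3. C1-N2 and C5-C3, triple bonds as drawn, each drop to a double bond, and every atom of both reactants stays in the product.

The nitrile imine `C[N-:6][N+:2]#[C:1]C(=O)OC` is an open chain with C1, N2 and N6 as its reacting atoms. C1 is bonded to the carbonyl carbon of a methyl ester group and, by the triple bond, to N2. N2 carries the formal positive charge and has a single bond to N6. N6 carries the formal negative charge and bears a methyl group. The alkyne `[CH:5]#[C:3]C` is propyne, whose triple bond joins C3 and C5. C3 bears a methyl group and C5 bears a hydrogen atom, so this molecule has two different ends. The other molecule has two different ends as well: C1 with its ester group and N6 with its methyl group.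

The labels say which end goes to which. C1, the ester-bearing carbon, takes C5, the alkyne carbon with the hydrogen atom. N6, the nitrogen with the methyl group, takes C3, the alkyne carbon with the methyl group. N2 forms no new bond.

The product `COC(=O)[c:1]1[cH:5][c:3](C)[n:6](C)[n:2]1` is a pyrazole, and what is new in it is a five-membered ring of C1, N2, N6, C3 and C5, with the formal charges on N2 and N6 gone. On that ring, the methyl groups stand on the adjacent atoms N6 and C3, the ester group on C1 and the hydrogen atom on C5, between C1 and C3.

Electronic energies in the gas phase, barriers from the separated molecules; both levels on geometries from B3LYP-D3(BJ)/def2-SVP. The barrier of this step: 3.7 kcal/mol at B3LYP-D3(BJ)/def2-SVP; 9.0 kcal/mol at ωB97M-V/def2-TZVP; the move, +5.3 kcal/mol. For that change the class's median is +3.5 kcal/mol over 103 steps computed alike; eight of ten lie between +2.6 kcal/mol and +4.8 kcal/mol; this step lies over the upper end of that span. The barrier at B3LYP-D3(BJ)/def2-SVP with the class's median added came within 1.3 kcal/mol of the barrier at ωB97M-V/def2-TZVP in eight of ten or more of these steps: allow for as much on a next step of the class. This step's own sum, 7.2 kcal/mol, misses its barrier at ωB97M-V/def2-TZVP by 1.8 kcal/mol: more than the allowance; taken as it is, the barrier at B3LYP-D3(BJ)/def2-SVP misses that at ωB97M-V/def2-TZVP by 5.3 kcal/mol; this step is itself among the 103 steps counted.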